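What can be read off the drawn structures alone? In `[CH:7]#[C:2][C@H:3](N)[C:9]#[N:5]` and in `[CH:7]#[C:2][C@@H:3]([C:9]#[N:5])CO` the carbon C3 carries an ethynyl group, a cyano group, a hydrogen and one further group. That further group is the one thing changed: an amino group in the one member, a hydroxymethyl group in the other. It sits directly on C3, an atom that gives up a bond. As drawn, `N[C@H:3]([C:9]#[N:5])[C:2]#[CH:7]>>N[CH:3]=[C:2]=[CH:7][N+:5]#[C-:9]` tells what must happen: C3-C9 breaks and C7-N5 forms, the alkyne turns into an allene, and the nitrile ends as an isocyanide. The reacting atoms form a ring of five atoms at the transition state.

What would one expect from this alone? The forecaster reasoned that the migrating cyano group would take on negative charge while the three-carbon frame would carry positive charge, mostly at C3. It reasoned that a nitrogen lone pair directly on C3 should stabilise such a charge. The oxygen of the hydroxymethyl group was thought to be too remote to do the same. The forecaster expected the amino member to have the lower barrier, and it expected a marked gap.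

An energy needs its convention stated: the level is ωB97M-V/def2-TZVP//B3LYP-D3(BJ)/def2-SVP in the gas phase and the energies are given in electronic energy, unless something else is named; a barrier is counted from the minimum at the reactant end of the path. On the order of the two members, the blind forecast that the amino member would have the lower barrier holds: the barrier in electronic energy above the minimum at the reactant end of the path at ωB97M-V/def2-TZVP//B3LYP-D3(BJ)/def2-SVP in the gas phase for the amino member, 64.1 kcal/mol, is lower than that for the hydroxymethyl member, 98.5 kcal/mol. As for the size of the difference, the blind forecast of 9.0 kcal/mol for the gap by which the amino member would lie below the other, both barriers taken in electronic energy above the minimum at the reactant end of the path at ωB97M-V/def2-TZVP//B3LYP-D3(BJ)/def2-SVP in the gas phase, came out 25.4 kcal/mol too small. Stated from one member to the other, the barrier in electronic energy above the minimum at the reactant end of the path at ωB97M-V/def2-TZVP//B3LYP-D3(BJ)/def2-SVP in the gas phase of the hydroxymethyl member lies 34.4 kcal/mol above that of the amino member.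

What has to be known next is how each transition state looks, and for that, by bond order is meant the Wiberg bond order in the IAO basis, by charge the IAO charge, at B3LYP-D3(BJ)/def2-SVP. The changed group stands on C3. The bond to ask about is C3-C9, set against C7-N5. The calculation finds that at the transition state of the amino member, C3-C9 is further along than C7-N5, and likewise C3-C9 is further along than C7-N5 at the transition state of the hydroxymethyl member. How evenly do the bonds change? Here the synchronicity at the transition state of the hydroxymethyl member, 0.45, is larger than that at the transition state of the amino member, 0.20. Where along the path does the saddle point lie? In the computed paths the transition state is central in both members. What is shared is quickly told: the two members are about the same in the mean share of their change in bond order that the two forming and breaking bonds have made and the charge on C7, all at the transition state.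

Which charges sit on the reacting atoms? At the carbon that bears the changed group, the charge on C3 at the transition state of the amino member, 0.16 e, is more positive than that at the transition state of the hydroxymethyl member, 0.07 e. On the departing carbon of the cyano group, the charge on C9 at the transition state of the amino member, -0.35 e, is more negative than that at the transition state of the hydroxymethyl member, -0.19 e. Where does each step end? At the product side, the reaction energy in electronic energy between the minima at the two ends of the path at ωB97M-V/def2-TZVP//B3LYP-D3(BJ)/def2-SVP in the gas phase for the amino member, 10.3 kcal/mol, is lower than that for the hydroxymethyl member, 17.3 kcal/mol. And the charge on the nitrogen that closes the new bond, beside the barrier?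

In this pair the lower barrier in electronic energy above the minimum at the reactant end of the path at ωB97M-V/def2-TZVP//B3LYP-D3(BJ)/def2-SVP in the gas phase goes with the more negative charge on N5 at the transition state.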